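`CC(C)[C:7](C)=[C:2]=O.C[CH:1]=[O:4]`

Two new bonds have to be made here: C7-C1 forms and C2-O4 forms. Nothing breaks outright. Instead, C7-C2 drops to a single bond and C1-O4 drops to a single bond. You start from the ketene `CC(=C=O)C(C)C` and acetaldehyde `CC=O`, and you end at `CC(C)[C@@]1(C)C(=O)O[C@@H]1C`, which carries a four-membered ring. Now follow the labels through `CC(C)[C:7](C)=[C:2]=O.C[CH:1]=[O:4]>>CC(C)[C@@:7]1(C)[C:2](=O)[O:4][C@@H:1]1C`. In the product C7 is joined to C1 and C2 to O4, so a ring closes.

The saddle point and the minima on both sides were optimised at B3LYP-D3(BJ)/def2-SVP in gas phase, and every other level below is a single point on those structures. What is open? How high is the barrier, what is the reaction energy, and how far does each number differ from level to level?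

What follows is electronic energy at B3LYP-D3(BJ)/def2-SVP in the gas phase wherever nothing else is named, with each barrier counted from the separated molecules. Begin with the level that gave the structures. How high is the saddle point? The calculation gives a barrier in electronic energy above the separated molecules at B3LYP-D3(BJ)/def2-SVP in the gas phase that comes to 21.5 kcal/mol. For the reaction as a whole you have a reaction energy in electronic energy between the separate, relaxed molecules of the two sides at B3LYP-D3(BJ)/def2-SVP in the gas phase that comes to -34.8 kcal/mol.

Now keep the structures and change the level. What do you read for the barrier? You get a barrier in electronic energy above the separated molecules at B3LYP-D3(BJ)/6-31G(d)//B3LYP-D3(BJ)/def2-SVP in the gas phase that comes to 21.0 kcal/mol. Beside it stands a reaction energy in electronic energy between the separate, relaxed molecules of the two sides at B3LYP-D3(BJ)/6-31G(d)//B3LYP-D3(BJ)/def2-SVP in the gas phase that comes to -35.0 kcal/mol. And the shift? Set against B3LYP-D3(BJ)/def2-SVP, B3LYP-D3(BJ)/6-31G(d)//B3LYP-D3(BJ)/def2-SVP moves the barrier, counted from the separated molecules, by 0.5 kcal/mol, which counts as about the same, both in electronic energy in the gas phase.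

Next in line is B3LYP/6-31G(d). Here you find a barrier in electronic energy above the separated molecules at B3LYP/6-31G(d)//B3LYP-D3(BJ)/def2-SVP in the gas phase that comes to 27.2 kcal/mol, and with it comes a reaction energy in electronic energy between the separate, relaxed molecules of the two sides at B3LYP/6-31G(d)//B3LYP-D3(BJ)/def2-SVP in the gas phase that comes to -28.4 kcal/mol. How far is that from your starting figure? Set against B3LYP-D3(BJ)/def2-SVP, B3LYP/6-31G(d)//B3LYP-D3(BJ)/def2-SVP raises the barrier, counted from the separated molecules, by 5.7 kcal/mol, both in electronic energy in the gas phase.

Then take M06-2X/6-31G(d). Your barrier is now a barrier in electronic energy above the separated molecules at M06-2X/6-31G(d)//B3LYP-D3(BJ)/def2-SVP in the gas phase that comes to 24.1 kcal/mol, and the two sides of the reaction stand apart by a reaction energy in electronic energy between the separate, relaxed molecules of the two sides at M06-2X/6-31G(d)//B3LYP-D3(BJ)/def2-SVP in the gas phase that comes to -39.8 kcal/mol. Set against B3LYP-D3(BJ)/def2-SVP, M06-2X/6-31G(d)//B3LYP-D3(BJ)/def2-SVP raises the barrier, counted from the separated molecules, by 2.5 kcal/mol, both in electronic energy in the gas phase.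

One level remains. What does it give you? The saddle point comes out as a barrier in electronic energy above the separated molecules at PBE0-D3(BJ)/def2-SVP//B3LYP-D3(BJ)/def2-SVP in the gas phase that comes to 19.5 kcal/mol, alongside a reaction energy in electronic energy between the separate, relaxed molecules of the two sides at PBE0-D3(BJ)/def2-SVP//B3LYP-D3(BJ)/def2-SVP in the gas phase that comes to -42.9 kcal/mol. Set against B3LYP-D3(BJ)/def2-SVP, PBE0-D3(BJ)/def2-SVP//B3LYP-D3(BJ)/def2-SVP lowers the barrier, counted from the separated molecules, by 2.0 kcal/mol, both in electronic energy in the gas phase.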